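`C[N+:7]([CH-:9][C:2](C1CCC1)=[CH2:5])=[CH2:4]>>C[N:7]1[CH:9]=[C:2](C2CCC2)[CH2:5][CH2:4]1`

`CC(=O)O[C:2](=[CH2:5])[CH-:9][N+:7](C)=[CH2:4]>>CC(=O)O[C:2]1=[CH:9][N:7](C)[CH2:4][CH2:5]1`

As drawn, from left to right, either reaction is a 1,5-electrocyclisation of a C-vinyl azomethine ylide.

One group changes between the two structures: C2 carries a cyclobutyl ring in the cyclobutyl member and an acetoxy group in the acetoxy member. Everything else in the two starting molecules is the same. Each has an open chain of five atoms: C4, N7, C9, C2 and C5. N7 bears a methyl group and a positive charge and is double-bonded to the methylene C4. C9 has one hydrogen and the negative charge. C2 is double-bonded to the methylene C5. In both reactions the two methylene ends join: C4-C5 forms, and no bond breaks. N7-C4 drops to a single bond, C2-C5 drops to a single bond, and C9-C2 rises to a double bond. The cyclobutyl ring is joined to C2 through one of its ring carbons, the acetoxy group through its single-bonded oxygen. C2 makes no new bond and breaks none, and it stands next to C5, an end of the new bond. Each product is a neutral five-membered ring of N7, C9, C2, C5 and C4, with the methyl group on N7 and the varied group on C2.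

Two barriers that lie 1.0 kcal/mol or less apart count as too close to call; the barriers are given in electronic energy, in the gas phase; both levels use one set of geometries, optimised at B3LYP-D3(BJ)/def2-SVP; the two barriers have the same kind of zero: the reactant at its lowest located minimum.

For the cyclobutyl member the barrier at B3LYP-D3(BJ)/def2-SVP is 10.3 kcal/mol, for the acetoxy member it is 10.7 kcal/mol: the two lie 0.4 kcal/mol apart, too close to call.

The barriers at ωB97M-V/def2-TZVP are 10.2 kcal/mol for the cyclobutyl member and 8.9 kcal/mol for the acetoxy member: the two lie 1.3 kcal/mol apart, and the acetoxy member has the lower barrier.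

Set against B3LYP-D3(BJ)/def2-SVP, ωB97M-V/def2-TZVP moves the cyclobutyl member's barrier by -0.1 kcal/mol and the acetoxy member's by -1.8 kcal/mol; with its sign, as the acetoxy member's barrier less the cyclobutyl member's, the gap reads +0.4 kcal/mol and then -1.3 kcal/mol: a move of 1.7 kcal/mol.

Taking the counted pairs of the class together, 123 pairs of 79 reactions, by size, the median move is 0.8 kcal/mol for a barrier and 0.3 kcal/mol for a gap, and eight gaps of ten move by 1.1 kcal/mol or less; where the gap is called at B3LYP-D3(BJ)/def2-SVP, in 61 pairs, the order holds at ωB97M-V/def2-TZVP in 50, turns in none and is too close to call in 11; the count takes in this pair too.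

With a further pair of the class in view, the estimate of the gap at ωB97M-V/def2-TZVP is the gap at B3LYP-D3(BJ)/def2-SVP, to within 1.1 kcal/mol in eight cases of ten; a barrier by itself moves by 0.8 kcal/mol in the median, at least twice as far as a gap (0.3 kcal/mol); these numbers are on the change of level alone, not on how true either level is.

This pair's own move of the gap, 1.7 kcal/mol, lies beyond the 1.1 kcal/mol that covers eight cases of ten; the order of the two is too close to call at B3LYP-D3(BJ)/def2-SVP and called at ωB97M-V/def2-TZVP, with the acetoxy member the lower.

How often such an estimate holds was counted on some computed cases of the class; for further cases it may hold less often.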